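The step runs as follows: `[Ni:2](<-[P:1](C(C)C)(C(C)C)C(C)C)([Cl:3])[C@H:6](C(OC)=O)[CH2:5]c1ccc(cc1Cl)N1C(=S)N([C@](C1=O)(c1ccc(cc1)O)C)C>>[NiH:2]<-1(<-[CH:5](c2c(Cl)cc(cc2)N2C(=S)N(C)[C@](c3ccc(cc3)O)(C)C2=O)=[CH:6]1C(OC)=O)(<-[P:1](C(C)C)(C(C)C)C(C)C)[Cl:3]`

As drawn, Ni2-H5 forms while C5-H5 breaks; C5 joins Ni2 as part of the bound alkene. The step is the loss of a beta hydrogen from a nickel alkyl to the metal.

The drawing gives the organic ligand first. C6 is bonded to Ni2 and bears a methyl ester, while its neighbour C5 bears H5 and an aryl ring. On that ring a chlorine sits ortho to C5, and a nitrogen sits para to C5. This nitrogen belongs to a thiohydantoin ring and lies between the thiocarbonyl carbon and the carbonyl carbon. The other ring nitrogen bears a methyl group, and the quaternary ring carbon holds a methyl group and a para-hydroxyphenyl group. At the start Ni2 holds triisopropylphosphine and chloride. The end form keeps the phosphine and the chloride on Ni2, with the ester still on C6 and the aryl ring still on C5.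

Behind both geometries and energies stands a neural network potential, OrbMol v2.

What does the drawing leave open about the start? Though it is not drawn, at the start H5 and C5 are already held by Ni2, an agostic contact. Which spin state does the complex take? The complex was taken as a singlet throughout. How do the ligands lie around the metal? On Ni2, C6 lies opposite P1 at the start and the former H5 opposite Cl3 at the end, and no rearranged form was calculated. How do the ester and the aryl ring stand in the end form? At the end the two groups on the bound alkene stand on opposite sides of the double bond.

The geometry begins with the atoms around H5. Ni2-H5 is 1.59 Å at the outset, 1.44 Å at the top and 1.43 Å at the finish. C5-H5 is 1.23 Å at the outset. At the outset the angle C5-H5-Ni2 measures 94°. The carbon framework comes next. At the outset Ni2-C5 stands at 2.09 Å. At the outset Ni2-C6 is 1.92 Å, at the top 2.02 Å. C6-C5 passes from 1.47 Å through 1.40 Å at the top to 1.37 Å. The phosphine and the chloride complete the picture. At the outset Ni2-P1 is 2.23 Å, at the top 2.18 Å, at the finish 2.15 Å. Ni2-Cl3 is 2.17 Å at the outset, 2.21 Å at the top and 2.24 Å at the finish. No length is given for C5-H5 in the transition structure, where the method is less certain.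

The energies remain. OrbMol v2 imitates ωB97M-V/def2-TZVPD, and a small network trained at this level on similar steps corrected the electronic energies. Zero-point energy is missing from the electronic energies, and a hydrogen moves in this step. Values are gas-phase electronic energy, measured from the starting form. This step has an activation barrier of 3.8 kcal/mol. A single initial conformer underlies the barrier. The end lies 1.7 kcal/mol above the start. In one direction, forward or back, the barrier is near the error of the method. The earlier and later steps of the cycle were not calculated.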